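Which groups sit on or next to the reacting atoms of `C[C:9]1(C)[CH:5]=[C:8](c2c(F)c(F)c(F)c(F)c2F)[CH:3]=[CH:6][S:2]1>>C[C:9](C)=[CH:5]/[C:8](c1c(F)c(F)c(F)c(F)c1F)=[CH:3]\[CH:6]=[S:2]`? On the left side, C9 carries two methyl groups and is bonded to S2 and C5. S2 has two bonds, to C9 and C6, and bears no hydrogen. C5, C3 and C6 each bear one hydrogen, and C8 bears a pentafluorophenyl group.

As drawn, from left to right, this step is a six-electron ring opening of a 2H-thiopyran, in which the bond from sulfur to the saturated ring carbon breaks, to an open-chain thiocarbonyl compound with a cis middle double bond.

Where do the double bonds lie in the reactant `C[C:9]1(C)[CH:5]=[C:8](c2c(F)c(F)c(F)c(F)c2F)[CH:3]=[CH:6][S:2]1`? The six-membered ring has two of them, C5-C8 and C3-C6, and the single bond C8-C3 joins them.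

Which bond is lost? S2-C9 breaks. No bond forms between atoms that were unbonded in the reactant, and the ring opens to a chain with S2 at one end and C9 at the other.

What happens to the bonds of the chain? C9-C5 rises to a double bond, C5-C8 drops to a single bond, C8-C3 rises to a double bond, C3-C6 drops to a single bond, and S2-C6 rises to a double bond.

What is new in the product `C[C:9](C)=[CH:5]/[C:8](=[CH:3]\[CH:6]=[S:2])c1c(F)c(F)c(F)c(F)c1F`? One end is a thiocarbonyl group, in which S2 is bonded to C6 alone. At the other end, C9 holds its two methyl groups on a double bond to C5.

The two barriers told here count from the reactant at its lowest located minimum; in this class one molecule passes through the saddle point; all at B3LYP-D3(BJ)/def2-SVP, geometries and harmonic frequencies too, as an ideal gas at 298.15 K and 1 atm. A Gibbs free energy of activation adds to the electronic barrier the changes in zero-point energy, thermal enthalpy and, times minus the temperature, entropy.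

For this step the calculation gives 23.5 kcal/mol in electronic energy and 22.0 kcal/mol in free energy: its correction is -1.5 kcal/mol. The entropy term alone comes to -0.2 kcal/mol: a single molecule keeps its translation and nearly all its rotation on the way to the saddle point.

53 steps of the class are counted: their median correction is -1.6 kcal/mol, and four of five run from -2.2 kcal/mol to -1.4 kcal/mol; this step's correction lies inside that range. A margin of 0.6 kcal/mol around the electronic barrier less 1.6 kcal/mol took in at least four in five of these steps: keep it for a further step. What the median correction gives here, 21.9 kcal/mol, misses the computed 22.0 kcal/mol by 0.1 kcal/mol: inside the margin. B3LYP-D3(BJ)/def2-SVP puts this step's electronic barrier too low: on the same geometries ωB97M-V/def2-TZVP gives 31.8 kcal/mol.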